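Let us start with what stands on the board. The diene is `Cl[C:8]1=[CH:1][CH:5]=[CH:6]C1`, a five-membered ring whose terminus C8 carries a chlorine atom, while the other terminus, C6, carries only hydrogen and sits next to the ring's methylene group. Its partner is `CO/[CH:4]=[CH:2]/C=O`, an alkene with a methoxy group on C4 and an aldehyde group on C2. The drawn product `CO[C@@H:4]1[C@@H:2](C=O)[C@H:6]2[CH:5]=[CH:1][C@:8]1(Cl)C2` tells us what has to happen. C8-C4 forms and C6-C2 forms, so chlorine and methoxy end up on neighbouring carbons. C8-C1 drops to a single bond, C5-C6 drops to a single bond, C4-C2 drops to a single bond, and C1-C5 rises to a double bond. At the saddle point the reacting atoms make a ring of six, and the approach is endo, with the enal s-cis.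

How high would we place this from the structures alone? The forecaster reasoned that the aldehyde group should make the alkene a good partner for the diene. It reasoned that the methoxy group on the other end should feed into the same double bond and cancel part of that help. The chlorine was expected to do almost nothing to the electronic match. The forecaster thought that the cyclic diene, already locked in its reactive shape, should pay no conformational price. For the reaction energy, the forecaster argued that turning two pi bonds into two sigma bonds should release much energy, and that the lost conjugation in both partners should take some of it back.

Now we need a convention: energies are given in electronic energy at ωB97M-V/def2-TZVP//B3LYP-D3(BJ)/def2-SVP in the gas phase, unless something else is named, and a barrier is counted from the separated molecules. On that footing the saddle point has a barrier in electronic energy above the separated molecules at ωB97M-V/def2-TZVP//B3LYP-D3(BJ)/def2-SVP in the gas phase that comes to 20.2 kcal/mol. As to the height of the climb, the blind forecast of 19.0 kcal/mol for the barrier in electronic energy above the separated molecules at ωB97M-V/def2-TZVP//B3LYP-D3(BJ)/def2-SVP in the gas phase lies 1.2 kcal/mol under the calculated value and counts as a hit. The product side comes with a -22.3 kcal/mol reaction energy in electronic energy between the separate, relaxed molecules of the two sides at ωB97M-V/def2-TZVP//B3LYP-D3(BJ)/def2-SVP in the gas phase. The blind forecast of -27.0 kcal/mol for the reaction energy in electronic energy between the separate, relaxed molecules of the two sides at ωB97M-V/def2-TZVP//B3LYP-D3(BJ)/def2-SVP in the gas phase lies 4.7 kcal/mol under the calculated value.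

That same saddle point can be quoted in other kinds of energy, and we walk through them in turn. With the vibrations' ground level included, going from electronic energy to electronic energy with zero-point energy at B3LYP-D3(BJ)/def2-SVP in the gas phase raises the barrier, counted from the separated molecules, by 1.3 kcal/mol. For the thermal step, going from electronic energy to enthalpy at B3LYP-D3(BJ)/def2-SVP in the gas phase moves the barrier, counted from the separated molecules, by 0.6 kcal/mol, which counts as about the same. Next we write down a barrier in free energy (harmonic, 1 atm) above the separated molecules at ωB97M-V/def2-TZVP//B3LYP-D3(BJ)/def2-SVP in the gas phase that comes to 34.9 kcal/mol. The treatment after Grimme lets the entropy of each vibration lie between that of a harmonic oscillator and that of a free rotor, closer to the rotor the softer the vibration, while zero-point energy and enthalpy stay harmonic. Treated that way, the calculation yields a barrier in free energy (low modes after Grimme, 1 atm) above the separated molecules at ωB97M-V/def2-TZVP//B3LYP-D3(BJ)/def2-SVP in the gas phase that comes to 35.3 kcal/mol. With the other standard state we find a barrier in free energy (harmonic, 1 M) above the separated molecules at ωB97M-V/def2-TZVP//B3LYP-D3(BJ)/def2-SVP in the gas phase that comes to 33.0 kcal/mol. With both choices applied we arrive at a barrier in free energy (low modes after Grimme, 1 M) above the separated molecules at ωB97M-V/def2-TZVP//B3LYP-D3(BJ)/def2-SVP in the gas phase that comes to 33.4 kcal/mol.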